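In `COc1ccc([C@@H:6]2[CH2:3][C:7](C(F)(F)F)=[N:5]2)cc1>>COc1ccc(/[CH:6]=[N:5]/[C:7](C(F)(F)F)=[CH2:3])cc1`, a para-methoxyphenyl group stands on C6 and a trifluoromethyl group on C7, while C3 is a methylene carbon joined to both C6 and C7. N5 completes the ring, with a single bond to C6 and a double bond to C7. The ring of the reactant has four atoms, and the aryl ring lies outside it. C6 also carries one hydrogen and is the stereocentre of the drawn reactant; the drawn product has no such centre.

As drawn, from left to right, this step is a four-electron ring opening of a 1-azetine.

As drawn, one bond breaks, C3-C6, and none forms. The drawing also moves the double bond: C7-N5 drops to a single bond, while C3-C7 and N5-C6 each rise to a double bond. C3 becomes the methylene end of the open chain.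

How long is C3-C6 at the transition state? The optimised structures have C3-C6 at 1.57 Å at the reactant end of the path and C3-C6 at 2.08 Å at the transition state. How far has this bond gone, and what do the bonds around it look like at that point? By bond order is meant the Wiberg bond order in the IAO basis, by charge the IAO charge, at B3LYP-D3(BJ)/def2-SVP. C3-C6 stands at 44% of its change in bond order at the transition state. Around the ring stand a bond order of 1.27 for C3-C7, a bond order of 1.22 for N5-C6 and a bond order of 1.61 for C7-N5.

Does either end of the stretching bond take up charge? C3 carries -0.29 e on C3 at the reactant end of the path and -0.36 e on C3 at the transition state. The other end of the bond has 0.02 e on C6 at the reactant end of the path and 0.05 e on C6 at the transition state.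

Where between reactant and product does this point lie, and does anything interrupt the path? The transition state is central, and the path runs in one stage.

How high is the climb, and where does the step end? Unless something else is named, an energy here is an electronic energy at ωB97M-V/def2-TZVP on geometries from B3LYP-D3(BJ)/def2-SVP in the gas phase, and a barrier is counted from the reactant at its lowest located minimum. The calculation gives a 28.6 kcal/mol barrier in electronic energy above the reactant at its lowest located minimum at ωB97M-V/def2-TZVP//B3LYP-D3(BJ)/def2-SVP in the gas phase. The step closes with a reaction energy in electronic energy between the separate, relaxed molecules of the two sides at ωB97M-V/def2-TZVP//B3LYP-D3(BJ)/def2-SVP in the gas phase that comes to -9.2 kcal/mol.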